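How does the step `COC[NH2+:9][BH3-:6].COC[C:7](C(F)F)=[O:4]>>COC[NH:9][BH2:6].COC[C@@H:7](C(F)F)[OH:4]` run, and how high is its barrier?

At first sight the forecaster pictured one concerted event in which H6 would pass from boron to C7 as a hydride and H9 would pass from nitrogen to O4 as a proton. The step drawn here, read from left to right, is a transfer of two hydrogens from an amine borane to a carbonyl group. Partner A is `[BH3-:6][NH2+:9]COC`, which bears H9, B6, H6 and N9, and partner B is `COC[C:7](=[O:4])C(F)F`, which bears O4 and C7.

Let us read the drawing slowly. In partner A, N9 carries H9 and a methoxymethyl arm, and N9 is bonded to B6, which carries H6. N9 bears a formal positive charge and B6 a formal negative one. In partner B, C7 is double-bonded to O4 and carries a difluoromethyl group and a methoxymethyl arm. Two bonds form, H9-O4 and H6-C7, and two break, H9-N9 and B6-H6, and C7-O4 drops to a single bond.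

Now follow the forecaster's reasoning. The forecaster reasoned that the B6-H6 bond was weak and polarised toward hydrogen. It expected the difluoromethyl group to make C7 strongly electrophilic. The forecaster judged that the B6-H6 bond would be substantially extended at the transition state. The H9-N9 bond should stretch only modestly, since the forecaster thought the proton tightly held and expected O4 to turn basic only once hydride attack had put negative charge on it. The new H6-C7 bond would still be long. The forecaster concluded that these features would put the geometry roughly midway overall and make the transition state central. For the barrier, the forecaster reasoned that the cyclic arrangement would avoid charge separation and that the difluoromethyl group would lower the climb compared with a plain dialkyl ketone.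

Now let us turn to the calculation. The optimised saddle point has a single imaginary frequency of 486i cm-1, and of the stretching of the four forming and breaking bonds in the imaginary mode, H6-C7 makes up 60%. On the boron side the path opens with a B6-H6 distance of 1.23 Å at the reactant end of the path and comes to a B6-H6 distance of 1.35 Å at the transition state. The forecast of 1.40 Å for B6-H6 turned out 0.05 Å too long, which counts as a hit. On the nitrogen side the path opens with an H9-N9 distance of 1.03 Å at the reactant end of the path and comes to an H9-N9 distance of 1.10 Å at the transition state. The forecast of 1.15 Å for H9-N9 turned out 0.05 Å too long, which counts as a hit. The bonds that form show an H6-C7 distance of 1.43 Å and an H9-O4 distance of 1.47 Å.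

How far has each bond travelled by that point? By bond order is meant the Wiberg bond order in the IAO basis, by charge the IAO charge, at B3LYP-D3(BJ)/def2-SVP. B6-H6 has made 43% of its change in bond order at the transition state, and H6-C7 has made 40% of its change in bond order. H9-O4 has made 23% of its change in bond order, and H9-N9 has made 23% of its change in bond order. On average the four forming and breaking bonds stand at 32% of their change in bond order. The blind forecast that the transition state would be central does not hold: this is an early transition state. Among the bonds that break, at the transition state, B6-H6 is further along than H9-N9. The computed bond orders at the same point include a bond order of 1.41 for C7-O4 at the transition state and a bond order of 0.89 for B6-N9.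

That leaves the energies, the second part of your question. Unless something else is named, barriers are counted from the separated molecules and given in electronic energy, in the gas phase, at ωB97M-V/def2-TZVP//B3LYP-D3(BJ)/def2-SVP. Over the whole step the calculation gives a reaction energy of -29.2 kcal/mol between the separate, relaxed molecules of the two sides, in electronic energy at ωB97M-V/def2-TZVP//B3LYP-D3(BJ)/def2-SVP in the gas phase. Reaching the saddle point asks something of each partner. Partner A needs 15.2 kcal/mol of electronic energy to distort partner A into its transition-state shape at B3LYP-D3(BJ)/def2-SVP in the gas phase. Partner B needs 13.7 kcal/mol of electronic energy to distort partner B into its transition-state shape at B3LYP-D3(BJ)/def2-SVP in the gas phase. Against those costs stands an electronic interaction energy of -35.1 kcal/mol between the two distorted partners at the transition state at B3LYP-D3(BJ)/def2-SVP in the gas phase. Once the partners have met, the path shows a barrier that comes to 6.1 kcal/mol above the complex of the two partners, in electronic energy at ωB97M-V/def2-TZVP//B3LYP-D3(BJ)/def2-SVP in the gas phase. The answer to your question is a barrier that comes to 1.2 kcal/mol above the separated molecules, in electronic energy at ωB97M-V/def2-TZVP//B3LYP-D3(BJ)/def2-SVP in the gas phase. The blind forecast of 17.0 kcal/mol for the barrier in electronic energy above the separated molecules at ωB97M-V/def2-TZVP//B3LYP-D3(BJ)/def2-SVP in the gas phase turned out 15.8 kcal/mol too high.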